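What becomes of the barrier of this ring-forming step when the calculation changes, and what should I allow for on the next step of its kind?

Look at the groups on the reacting atoms in `CC(C)(O)[c:7]1o[n:4][c:5](C)[cH:2]1>>CC(C)(O)[C:7]12O[N:4]1[C:5](C)=[CH:2]2`. C7 carries a tertiary carbon that bears two methyl groups and a hydroxyl group. C5 carries a methyl group, C2 carries one hydrogen, and N4 has just its two ring neighbours, the oxygen and C5.

A carbon-nitrogen bond forms, an aromatic carbon-carbon bond becomes a double bond, an aromatic carbon-carbon bond becomes a single bond, an aromatic carbon-nitrogen bond becomes a single bond, an aromatic carbon-oxygen bond becomes a single bond and an aromatic nitrogen-oxygen bond becomes a single bond: this pattern the step shares with the other members of its class, steps that start from one molecule, all from two public data sets, all recomputed alike. For the class it counts which bonds change and which of them share an atom, nothing else in the molecule; no member has more than 10 non-hydrogen atoms.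

Now let us go through the step itself. The reactant, `C[c:5]1[cH:2][c:7](C(C)(C)O)o[n:4]1`, has a five-membered aromatic ring that runs from C7 through the ring oxygen to N4, then through C5 and C2 back to C7. Written with localised double bonds, this ring has one double bond between C7 and C2 and another between C5 and N4, while a single bond joins C5 to C2. The one bond that forms is C7-N4, a link across the ring between the two atoms that are each bonded to the oxygen. C7-C2 drops to a single bond, C5-N4 drops to a single bond, and C5-C2 rises to a double bond. The product, `C[C:5]1=[CH:2][C:7]2(C(C)(C)O)O[N:4]12`, holds a three-membered ring of C7, the oxygen and N4, and a four-membered ring of C7, N4, C5 and C2, the two rings sharing the new bond. C7 now bears four single bonds, and N4 bears three.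

The geometries come from B3LYP-D3(BJ)/def2-SVP; the barriers, electronic energies in the gas phase, count from the minimum at the reactant end of the path. Between B3LYP-D3(BJ)/def2-SVP and ωB97M-V/def2-TZVP this step's barrier moves by -3.2 kcal/mol: from 94.4 kcal/mol to 91.2 kcal/mol. In its class, 33 steps computed alike, the same change comes to -3.3 kcal/mol in the median and to between -4.0 kcal/mol and -2.8 kcal/mol in eight of ten: this step lies inside that span. The rule to carry over to a next step of this class computed alike: barrier at B3LYP-D3(BJ)/def2-SVP plus the class's median gives the barrier at ωB97M-V/def2-TZVP, within 0.7 kcal/mol for eight of ten or more of the steps counted. Left as it stands, this step's 94.4 kcal/mol at B3LYP-D3(BJ)/def2-SVP lies 3.2 kcal/mol from its barrier at ωB97M-V/def2-TZVP; once the median is added the distance is 0.1 kcal/mol (the sum: 91.1 kcal/mol): within the allowance. The 33 steps counted include this step.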